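Look at what sits on the reacting atoms in `CC[C:7](C(=[OH+])[C:9](C)=[CH2:1])=[CH2:8]>>CC[C:7]1=C(O)[C+:9](C)[CH2:1][CH2:8]1`. The step drawn here, read from left to right, is a Nazarov cyclisation. What is the molecule on the left? It is a protonated ketone: the carbonyl carbon carries an oxygen that bears one hydrogen and the formal positive charge, and the two carbon neighbours of that carbonyl carbon are C7 and C9. Each neighbour holds a terminal methylene group through a double bond. What tells the two halves apart? C7 bears an ethyl group, and its methylene end is C8; C9 bears a methyl group, and its methylene end is C1. The chain of reacting carbons therefore runs from C8 through C7, the carbonyl carbon and C9 to C1, with a double bond at each end. Each methylene end carries two hydrogens and no other group. Which bonds change? The two methylene ends are joined: C1-C8 forms, and it is the one new bond between labelled atoms. C1-C9 drops to a single bond, and C7-C8 drops to a single bond. No bond breaks. What is new in the product, `CC[C:7]1=C(O)[C+:9](C)[CH2:1][CH2:8]1`? It has a ring of five carbons, closed by the new bond. A ring double bond runs from C7, still bearing its ethyl group, to the carbon that now holds a hydroxyl group. The formal positive charge stands on C9, still bearing its methyl group, and C1 and C8 are ring methylene groups. Geometries from B3LYP-D3(BJ)/def2-SVP; on them electronic energies in the gas phase, barriers from the reactant at its lowest located minimum. Between M06-2X/def2-TZVP and ωB97M-V/def2-TZVP this step's barrier moves by -0.3 kcal/mol: from 13.0 kcal/mol to 12.7 kcal/mol. Of its class 130 steps are computed alike: for them that move has a median of -0.7 kcal/mol, and eight of ten lie between -1.4 kcal/mol and -0.2 kcal/mol: this step lies inside that span. For a next step of this class computed alike: add the class's median to the barrier at M06-2X/def2-TZVP and allow for 0.7 kcal/mol: in eight of ten or more of these steps the sum lay that near the barrier at ωB97M-V/def2-TZVP. For this step the sum is 12.3 kcal/mol and the barrier at ωB97M-V/def2-TZVP 12.7 kcal/mol: 0.4 kcal/mol apart, within the allowance; with nothing added the two barriers lie 0.3 kcal/mol apart; this step is one of the 130 steps counted.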